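Before anything can be said about a fork, it has to be clear what stands on both sides of it. Both paths start from the same two molecules, `N#Cc1cccc([C:8]#[N+:6][O-:3])c1` and `C[C:4]#[CH:7]`. In the larger molecule, C8 carries a benzene ring with a cyano group and is drawn with a triple bond to N6. N6 bears a formal positive charge, O3 a formal negative charge, and O3 sits on N6. In the smaller molecule, a triple bond joins C4, which carries the methyl group, to C7, which carries a hydrogen. Both paths give a ring of five atoms built from C8, N6, O3, C4 and C7, and each makes two new bonds in the one step drawn.

What, then, is different? Only the pairing of the atoms. The substituted carbon at oxygen path is drawn as `N#Cc1cccc([C:8]#[N+:6][O-:3])c1.C[C:4]#[CH:7]>>C[c:4]1[o:3][n:6][c:8](-c2cccc(C#N)c2)[cH:7]1`. Here C8-C7 forms and O3-C4 forms, and the product is `Cc1cc(-c2cccc(C#N)c2)no1`, with the ring oxygen on the methyl-bearing carbon. The substituted carbon at carbon path is drawn as `N#Cc1cccc([C:8]#[N+:6][O-:3])c1.C[C:4]#[CH:7]>>C[c:4]1[c:8](-c2cccc(C#N)c2)[n:6][o:3][cH:7]1`. Here C8-C4 forms and O3-C7 forms, and the product is `Cc1conc1-c1cccc(C#N)c1`, with the ring oxygen on the carbon that carried the hydrogen. The drawings settle nothing beyond this.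

Three things have to be known. How high does each transition state stand? How far has each path come when it gets there? Do the two new bonds keep pace with each other?

Heights need a convention, and here it is this: unless something else is named, an energy here is an electronic energy at ωB97M-V/def2-TZVP on geometries from B3LYP-D3(BJ)/def2-SVP in the gas phase and a barrier is counted from the separated molecules. How high, then, are the two barriers from that common zero? Going from the substituted carbon at oxygen path to the substituted carbon at carbon path raises the barrier in electronic energy above the separated molecules at ωB97M-V/def2-TZVP//B3LYP-D3(BJ)/def2-SVP in the gas phase by 2.4 kcal/mol, from 14.3 kcal/mol to 16.7 kcal/mol. With both numbers in hand, the substituted carbon at oxygen path is favoured over the substituted carbon at carbon path, of the paths computed.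

A sceptic next asks what separates the two transition states, and that takes a yardstick for bonds and atoms: the bond orders are of Wiberg's kind, in the IAO basis and the charges are IAO charges, at B3LYP-D3(BJ)/def2-SVP. How far along are the paths at their saddle points? The transition state is early in both paths. Is there a difference in overall progress, or on the oxygen? The two paths are about the same in the mean share of their change in bond order that the two forming bonds have made and the charge on O3, all at the transition state.

That leaves the balance between the two forming bonds as the next thing to test. The synchronicity at the transition state of the substituted carbon at oxygen path, 0.81, is smaller than that at the transition state of the substituted carbon at carbon path, 0.93. For one path the bonds can be named directly: C8-C4 and O3-C7 are about equally far along at the transition state of the substituted carbon at carbon path.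

What charges do the three carbons carry at the saddle points? The calculation has C8 with a charge of 0.03 e at the transition state of the substituted carbon at oxygen path, C7 with a charge of -0.26 e and C4 with a charge of 0.03 e. Across the fork stand C8 with a charge of 0.01 e at the transition state of the substituted carbon at carbon path, C4 with a charge of -0.05 e and C7 with a charge of -0.18 e.

And the two products, measured against the starting molecules? The reaction energy in electronic energy between the separate, relaxed molecules of the two sides at ωB97M-V/def2-TZVP//B3LYP-D3(BJ)/def2-SVP in the gas phase on the substituted carbon at oxygen path, -87.3 kcal/mol, is lower than that on the substituted carbon at carbon path, -83.0 kcal/mol.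

One check remains: what do the barriers look like on the geometries' own footing? The barrier in electronic energy above the separated molecules at B3LYP-D3(BJ)/def2-SVP in the gas phase on the substituted carbon at oxygen path, 10.0 kcal/mol, is lower than that on the substituted carbon at carbon path, 12.9 kcal/mol.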